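The bonds to make and to break can be read off `FC[C:6]#[CH:8].Cl[B:7](Cl)[Cl:1]>>FC/[C:6](=[CH:8]/[B:7](Cl)Cl)[Cl:1]`: C8-B7 and C6-Cl1 form, and B7-Cl1 breaks. As drawn, from left to right, this step is a haloboration of an alkyne, boron and the halogen adding to one side over four centres. The alkyne `FC[C:6]#[CH:8]` is propargyl fluoride: C8 is its terminal carbon and carries one hydrogen, while C6 carries the fluoromethyl group. The partner `Cl[B:7](Cl)[Cl:1]` is boron trichloride, with three chlorines on B7, and Cl1 is the one that ends up on C6. C8-C6 drops to a double bond. In the product `FC/[C:6]([Cl:1])=[CH:8]/[B:7](Cl)Cl`, C8 bears its hydrogen and a boron with two chlorines left on it, and C6 bears Cl1 beside the fluoromethyl group. As drawn, B7 and Cl1 stand cis across C8-C6. Gas phase, electronic energies, barriers from the separated molecules; the geometries come from B3LYP-D3(BJ)/def2-SVP. At M06-2X/def2-TZVP this step's barrier is 20.1 kcal/mol, at ωB97M-V/def2-TZVP 18.0 kcal/mol: a move by -2.1 kcal/mol. The 53 steps of its class computed alike show -2.4 kcal/mol in the median for that change, eight of ten between -3.1 kcal/mol and -1.9 kcal/mol: this step lies inside that span. For a next step computed alike expect the barrier at ωB97M-V/def2-TZVP within 0.7 kcal/mol of its barrier at M06-2X/def2-TZVP plus the class's median: the sum lay that near in eight of ten or more of the steps counted. This step's own barriers, 20.1 kcal/mol at M06-2X/def2-TZVP and 18.0 kcal/mol at ωB97M-V/def2-TZVP, differ by 2.1 kcal/mol; once the median is added the distance is 0.3 kcal/mol (the sum: 17.7 kcal/mol): within the allowance. This step is one of the 53 steps counted.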